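What can be read off the drawings before any energy is known? The methoxy member is `O=C1CC[N+:6](=[CH2:5])[N-:1]1.CO/[CH:2]=[CH:8]/C>>CO[C@@H:2]1[CH2:5][N:6]2CCC(=O)[N:1]2[C@H:8]1C`, and the hydroxymethyl member is `O=C1CC[N+:6](=[CH2:5])[N-:1]1.C/[CH:8]=[CH:2]/CO>>C[C@H:8]1[N:1]2C(=O)CC[N:6]2[CH2:5][C@@H:2]1CO`. The partner that carries the methylene carbon C5 on N6 and the negative nitrogen N1 is the same in both reactions. In both alkenes C8 carries a methyl group. The one difference sits on C2. In the methoxy member an oxygen is bonded directly to C2, and in the hydroxymethyl member a carbon stands between C2 and the oxygen. C5-C2 forms at this atom, and N1-C8 forms at the other alkene carbon, so the changed group stands directly on an atom that gains a bond.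

A sceptic wants several things established before saying anything about this change. Does it touch the barrier at all? If it does, what differs at C5-C2, the bond at the atom that carries the group, and what differs at N1-C8? And where does each reaction end?

The energies need a convention: the setting, unless another is named: electronic energy, ωB97M-V/def2-TZVP//B3LYP-D3(BJ)/def2-SVP, the gas phase, with a barrier measured from the separated molecules. With that settled, the calculation answers the question of the barrier: going from the methoxy member to the hydroxymethyl member lowers the barrier in electronic energy above the separated molecules at ωB97M-V/def2-TZVP//B3LYP-D3(BJ)/def2-SVP in the gas phase by 4.0 kcal/mol, from 12.4 kcal/mol to 8.4 kcal/mol. How far does this hang on the method? At the geometry's own level, the computed result is that the barrier in electronic energy above the separated molecules at B3LYP-D3(BJ)/def2-SVP in the gas phase for the methoxy member, 7.8 kcal/mol, is higher than that for the hydroxymethyl member, 3.2 kcal/mol.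

What has to be known next is what each transition state looks like, and for that the measure of bond change must be defined: the bond orders are of Wiberg's kind, in the IAO basis, at B3LYP-D3(BJ)/def2-SVP.

The group stands on C2. The bond to ask about next is C5-C2. How long is it in each member? The optimised structures have C5-C2 at 2.12 Å at the transition state of the methoxy member and C5-C2 at 2.15 Å at the transition state of the hydroxymethyl member.

Then N1-C8, at the alkene carbon that carries the methyl group in both members. How long is that one? In the optimised structures, N1-C8 at the transition state of the hydroxymethyl member, 2.22 Å, is shorter than that bond at the transition state of the methoxy member, 2.30 Å.

Distances are one measure, and bond orders are another. How much of their change have the two forming bonds made? The computed values say that the mean share of their change in bond order that the two forming bonds have made at the transition state of the methoxy member, 34%, and that at the transition state of the hydroxymethyl member, 36%, are about the same. Where on the path does that place the saddle points? Here, the transition state is early in both members.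

How evenly do the two bonds change within each member? For this the calculation has that the synchronicity at the transition state of the methoxy member, 0.80, is smaller than that at the transition state of the hydroxymethyl member, 0.86.

Where does each reaction end, once the new ring is closed? In the calculation, the reaction energy in electronic energy between the separate, relaxed molecules of the two sides at ωB97M-V/def2-TZVP//B3LYP-D3(BJ)/def2-SVP in the gas phase for the methoxy member, -44.0 kcal/mol, is higher than that for the hydroxymethyl member, -46.4 kcal/mol.

One question remains. Does the barrier go along with the N1-C8 distance at the transition state?

In this pair the lower barrier in electronic energy above the separated molecules at ωB97M-V/def2-TZVP//B3LYP-D3(BJ)/def2-SVP in the gas phase goes with the shorter N1-C8 distance at the transition state.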